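`CO[C@H:2]1[C:1](=O)[CH:4]=[C:8]1c1ccccc1Cl>>CO/[CH:2]=[C:8](/c1ccccc1Cl)[CH:4]=[C:1]=O`

`CO[C@@H:2]1[C:1](=O)[CH:4]=[C:8]1O[Si](C)(C)C>>CO/[CH:2]=[C:8](/O[Si](C)(C)C)[CH:4]=[C:1]=O`

Each of the two reactions drawn here, read from left to right, is an electrocyclic ring opening of a cyclobutenone to a vinylketene.

Single change between the two structures: the group on C8, a 2-chlorophenyl ring in the 2-chlorophenyl member and a trimethylsiloxy group, bound through its oxygen, in the trimethylsiloxy member. Each reactant is a cyclobutenone: a four-membered carbon ring holding a ketone and one ring double bond. Ring atoms for later, same in both members: C1 is the carbonyl carbon, C2 the saturated carbon with the methoxy group and one hydrogen, C8 the carbon with the varied group, C4 the carbon with one hydrogen, and C4 closes back to C1. One bond breaks, C1-C2, and the ring opens; no new bond forms between atoms that were apart. C4-C8 drops to a single bond, while C8-C2 and C1-C4 each rise to a double bond. The varied group sits on C8, which is no end of the breaking bond: C8 is bonded directly to C2, one end of C1-C2, and is itself an end of C8-C2 and C4-C8. Products: open-chain vinylketenes, with C1 as the ketene carbon, doubly bonded to C4 and to its oxygen, the methoxy group on C2 and the varied group on C8.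

All barriers here are electronic energies in the gas phase; both levels use one set of geometries, optimised at B3LYP-D3(BJ)/def2-SVP; the zero of both barriers is the reactant at its lowest located minimum; a gap is called only where it is larger than 1.0 kcal/mol.

At B3LYP-D3(BJ)/def2-SVP the barrier is 34.1 kcal/mol for the 2-chlorophenyl member and 35.2 kcal/mol for the trimethylsiloxy member; between the two lies a gap of 1.1 kcal/mol, the 2-chlorophenyl member being the lower.

The 2-chlorophenyl member's barrier stands at 37.9 kcal/mol and the trimethylsiloxy member's at 38.7 kcal/mol at ωB97M-V/def2-TZVP; with 0.8 kcal/mol between the two, the barriers are too close to call.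

The change from B3LYP-D3(BJ)/def2-SVP to ωB97M-V/def2-TZVP moves the 2-chlorophenyl member's barrier by +3.8 kcal/mol and the trimethylsiloxy member's by +3.5 kcal/mol; the gap, the trimethylsiloxy member's barrier less the 2-chlorophenyl member's, goes from +1.1 kcal/mol to +0.8 kcal/mol: a move of 0.3 kcal/mol.

Among 350 counted pairs that 307 reactions of the class form, the same change of level moves a barrier by 3.1 kcal/mol in the median and a pair's gap by 0.5 kcal/mol, sizes without sign; eight of ten gaps move by 0.9 kcal/mol or less; the order that is called at B3LYP-D3(BJ)/def2-SVP, in 237 pairs, stands at ωB97M-V/def2-TZVP in 192, is turned round in none and is too close to call in 45; this pair is one of those counted.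

If a further pair of this class is in question, the gap at ωB97M-V/def2-TZVP is estimated as the gap at B3LYP-D3(BJ)/def2-SVP, plus or minus 0.9 kcal/mol in eight cases of ten; a barrier by itself moves by 3.1 kcal/mol in the median, at least twice as far as a gap (0.5 kcal/mol); the 0.9 kcal/mol comes from the spread of the gaps' moves and says nothing of the error of either level.

Worked on this pair: a move of 0.3 kcal/mol, within the allowance of 0.9 kcal/mol; the pair's order, called at B3LYP-D3(BJ)/def2-SVP, comes too close to call at ωB97M-V/def2-TZVP.

How often such an estimate holds was counted on some computed cases of the class; for further cases it may hold less often.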